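Look at the two molecules as drawn before you think about any energy. The diene is `N#C[c:4]1[cH:6][cH:1]o[cH:5]1`, a five-membered ring with one oxygen. C1 and C5 are the two ring carbons next to that oxygen, and the cyano group sits on C4, the neighbour of C5. The partner is `[CH2:8]=[CH:2]C(=O)C(F)(F)F`: C8 is its methylene end, and C2 carries the carbonyl group, which in turn carries the trifluoromethyl group.

What has to happen? C1-C8 forms and C5-C2 forms, and the ring oxygen ends up as the bridge of the bicyclic product `N#C[C:4]1=[CH:6][C@H:1]2[CH2:8][C@@H:2](C(=O)C(F)(F)F)[C@@H:5]1O2`. C6-C4 rises to a double bond, while C8-C2 drops to a single bond. At the transition state the reacting atoms form a ring of six, in the endo shape, with the ketone's carbonyl group s-cis to the reacting C8-C2 double bond.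

How high would you put the climb from the structures alone? The forecaster reasoned that this ring should be a reluctant diene, and it reasoned that the cyano group would make it a poorer donor still. The forecaster thought the trifluoromethyl ketone would be a very strong acceptor and should make the alkene reactive. For the reaction energy, the forecaster argued that trading two pi bonds for two sigma bonds should release energy, but it thought that giving up the ring's special stabilisation would take much of that back.

Now you need a convention: what follows is electronic energy at ωB97M-V/def2-TZVP on geometries from B3LYP-D3(BJ)/def2-SVP in the gas phase wherever nothing else is named, with each barrier counted from the separated molecules. For this saddle point the calculation finds a 16.3 kcal/mol barrier in electronic energy above the separated molecules at ωB97M-V/def2-TZVP//B3LYP-D3(BJ)/def2-SVP in the gas phase. On the height of the climb, the blind forecast of 17.0 kcal/mol for the barrier in electronic energy above the separated molecules at ωB97M-V/def2-TZVP//B3LYP-D3(BJ)/def2-SVP in the gas phase lies 0.7 kcal/mol over the calculated value and counts as a hit. The product side comes out with a -13.9 kcal/mol reaction energy in electronic energy between the separate, relaxed molecules of the two sides at ωB97M-V/def2-TZVP//B3LYP-D3(BJ)/def2-SVP in the gas phase. The blind forecast of -11.0 kcal/mol for the reaction energy in electronic energy between the separate, relaxed molecules of the two sides at ωB97M-V/def2-TZVP//B3LYP-D3(BJ)/def2-SVP in the gas phase lies 2.9 kcal/mol over the calculated value.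

Is that one barrier the only number you can quote for this saddle point? Keep the geometries and change the level: with the saddle point and the minima on both sides kept as optimised at B3LYP-D3(BJ)/def2-SVP, the barrier in electronic energy above the separated molecules in the gas phase comes to 10.4 kcal/mol at B3LYP-D3(BJ)/def2-SVP, 19.6 kcal/mol at B3LYP/6-31G(d), 12.5 kcal/mol at M06-2X/6-31G(d), 17.9 kcal/mol at ωB97X-D/def2-TZVP and 16.3 kcal/mol at ωB97M-V/def2-TZVP. Take the shifts one at a time. Set against B3LYP-D3(BJ)/def2-SVP, M06-2X/6-31G(d)//B3LYP-D3(BJ)/def2-SVP raises the barrier, counted from the separated molecules, by 2.0 kcal/mol, both in electronic energy in the gas phase. Set against B3LYP-D3(BJ)/def2-SVP, ωB97X-D/def2-TZVP//B3LYP-D3(BJ)/def2-SVP raises the barrier, counted from the separated molecules, by 7.4 kcal/mol, both in electronic energy in the gas phase. Set against B3LYP-D3(BJ)/def2-SVP, B3LYP/6-31G(d)//B3LYP-D3(BJ)/def2-SVP raises the barrier, counted from the separated molecules, by 9.1 kcal/mol, both in electronic energy in the gas phase.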